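Take a look at the drawing with me: `[c:2]1c(c(Cc2c(c(Br)c(O)c(c2)O)Br)c(Br)c(O)c1OC[CH:1]=[CH2:8])CN1C(CC[C@@H]1C(=O)OC)=O>>[CH:1]1[CH2:8][c:2]2c(OC1)c(O)c(c(Cc1c(Br)c(Br)c(c(c1)O)O)c2CN1C(CC[C@@H]1C(=O)OC)=O)Br`. What sits at the reacting atoms? C2 is a carbon of the central benzene ring, and it carries the radical in the reactant. One of its ring neighbours bears the ether oxygen of the allyl group. The other bears the methylene group that links this ring to the lactam nitrogen. And C8? It is the terminal methylene of the allyl group, with two hydrogens and nothing else on it. Its partner in the double bond, C1, carries one hydrogen and the methylene group bound to the ether oxygen. The drawing shows a six-membered ring closure by an aryl radical onto an allyl group.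

Which bonds change? C8-C2 forms, and C8-C1 drops to a single bond. In the product, C8 is a methylene group in the new ring and the radical sits on C1. Now two questions. How far apart are C8 and C2 in the transition state? And how much of the single-bond length has C8-C1 taken on there?

Look at the new bond, where the optimised structures have C8-C2 of length 2.33 Å in the transition structure and C8-C2 at 1.51 Å in the path's last minimum. Now the old double bond, which appears as C8-C1 at 1.32 Å at the reactant end, C8-C1 at 1.34 Å at the transition state and C8-C1 at 1.48 Å at the end of the path.

Then the energies: counting starts at the path's first minimum, in gas-phase electronic energy. Both geometries and energies are those of the neural network potential OrbMol v2. How high is the climb to this transition state? The step has a barrier that comes to 6.1 kcal/mol. And where does it finish? The calculation assigns it a reaction energy that comes to -38.8 kcal/mol between the path's two minima. One initial conformer underlies the barrier. The potential was built to copy ωB97M-V with def2-TZVPD.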